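`Cl[C:6]#[N+:8][O-:4].CCN(C)[C:1]#[N:3]>>CCN(C)[c:1]1[o:4][n:8][c:6](Cl)[n:3]1`

`[CH:6]#[N+:8][O-:4].CCN(C)[C:1]#[N:3]>>CCN(C)[c:1]1[o:4][n:8][cH:6][n:3]1`

As drawn, from left to right, either reaction is a 1,3-dipolar cycloaddition of a nitrile oxide to a cyano group.

In both reactions the partner of the nitrile oxide is one and the same molecule, a cyanamide: a cyano group, C1 triply bonded to N3, whose C1 carries an amine nitrogen with an ethyl and a methyl group. The nitrile oxide in both is a chain of C6, N8 and O4, with C6 triply bonded to N8, a positive formal charge on N8 and a negative one on O4. In the chloro member and in the hydrogen member alike, two new bonds form: C6-N3 and O4-C1. The ends of the chain close onto the two atoms of the cyano group. No bond is lost as drawn; C6-N8 and N3-C1, triple in the reactants, each stand as a double bond in the product. The one group that is changed sits on C6: chlorine in the chloro member, hydrogen in the hydrogen member. C6 is itself a reacting atom, the one that gains the bond to N3. The products are neutral five-membered oxadiazole rings, running C1, O4, N8, C6, N3; the amine nitrogen stays on C1, and C6 keeps its chlorine or its hydrogen.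

Either member's barrier starts from the separated molecules; one set of geometries, from the gas phase, serves both media; the numbers compared are electronic energies at B3LYP-D3(BJ)/def2-SVP; two barriers that lie 1.0 kcal/mol or less apart count as too close to call. The chloro member comes to a barrier of 5.0 kcal/mol in the gas phase, the hydrogen member to one of 9.5 kcal/mol: the chloro member has the lower one, by 4.5 kcal/mol. The barriers in a conductor-like polarizable continuum model of acetonitrile are 10.0 kcal/mol for the chloro member and 14.6 kcal/mol for the hydrogen member; between the two lies a gap of 4.6 kcal/mol, the chloro member being the lower. The chloro member's barrier moves by +5.0 kcal/mol from the gas phase to the conductor-like model of acetonitrile, the hydrogen member's by +5.1 kcal/mol; with its sign, as the hydrogen member's barrier less the chloro member's, the gap reads +4.5 kcal/mol and then +4.6 kcal/mol: a move of 0.1 kcal/mol. Taking the counted pairs of the class together, 60 pairs of 45 reactions, a gap moves by 0.2 kcal/mol in the median where a barrier moves by 4.0 kcal/mol (sizes alone), and by 0.7 kcal/mol or less in eight pairs of ten; among the 44 pairs with a called gap in the gas phase the order is the same in the conductor-like model of acetonitrile for 38, the other way round for none and too close to call for 6; this pair is one of those counted. Should a further pair of this class come up, the gap in the conductor-like model of acetonitrile is usually found within 0.7 kcal/mol of the gap in the gas phase; a barrier by itself moves by 4.0 kcal/mol in the median, at least twice as far as a gap (0.2 kcal/mol); these numbers are on the change of medium alone, not on how true the continuum model is. Worked on this pair: a move of 0.1 kcal/mol, within the 0.7 kcal/mol that eight of ten keep; the order of the two holds, with the chloro member the lower in the gas phase as in the conductor-like model of acetonitrile.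

How often such an estimate holds was counted on some computed cases of the class; for further cases it may hold less often.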